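`[cH:10]1ccc[c:3]([F:4])[c:7]1-[c:11]1[c:9](-[c:2]2ccc(S(C)(=O)=O)c[cH:6]2)[nH:8]c(C(F)(F)F)[n:5]1`
`O(C)c1c[c:19](cc(OC)c1OC)-[c:14]1[n:16](-[c:12]2[c:17](OC)cc(c[cH:15]2)-c2nc3ccc(F)cc3s2)[n:13]nn1`

The moving part is a single bond between two rings: C11-C7 in `[cH:10]1ccc[c:3]([F:4])[c:7]1-[c:11]1[c:9](-[c:2]2ccc(S(C)(=O)=O)c[cH:6]2)[nH:8]c(C(F)(F)F)[n:5]1`, molecule A, and N16-C12 in `O(C)c1c[c:19](cc(OC)c1OC)-[c:14]1[n:16](-[c:12]2[c:17](OC)cc(c[cH:15]2)-c2nc3ccc(F)cc3s2)[n:13]nn1`, molecule B. In each the step is a turn around the bond linking two aromatic rings, through the flat form. In both drawings a five-membered ring is joined to a benzene ring through that bond. Both geometries and energies were taken from OrbMol v2 (a neural network potential). Start with the atoms on either side of each bond, the ones that have to get past each other during the swing. Next to the axis of molecule A, C3 bears a fluorine, C10 bears a hydrogen, C9 bears an aryl ring and N5 is bare. Next to the axis of molecule B, N13 is bare, C14 bears an aryl ring, C15 bears a hydrogen and C17 bears a methoxy group. Read side by side, the two sites line up atom for atom: on the five-membered side, a bare nitrogen and a ring-bearing carbon; on the benzene side, a carbon with hydrogen and a carbon with a substituent. Three things differ at the site. The bond leaves a carbon of the five-membered ring in molecule A and a nitrogen in molecule B. That ring holds two nitrogens in molecule A, with hydrogen on N8, and four in molecule B. The substituent on the benzene side is a single atom in molecule A and an oxygen carrying a methyl group in molecule B.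

Take molecule A first and follow the pairs of atoms that meet. At the top C9 of molecule A faces C10 and N5 faces C3. The angle between the two ring planes of molecule A moves from about 55° through 0° at the top to about 55°. The dihedral angle C9-C11-C7-C3 of molecule A is 180° at the top. At the top, where C9 of molecule A meets C10, C2···H10 is down to 2.39 Å. Where N5 of molecule A passes C3, N5···F4 closes to 2.66 Å at the top. At the outset C11-C7 of molecule A is 1.47 Å, at the top 1.48 Å, at the finish 1.47 Å. The angle N5-C11-C7 of molecule A keeps the value 122° from start to end. C2-C9 of molecule A turns as well on the way. Now the energy. Counting starts at the starting form, in gas-phase electronic energy. The full swing costs a climb of 4.7 kcal/mol to the saddle point for molecule A. A single starting conformer stands behind each barrier. The end minus the start of molecule A is 0.0 kcal/mol, too little to call one the lower.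

Molecule B runs through the same sequence, with its own pairs of atoms. At the top C14 of molecule B faces C15 and N13 faces C17. The twist of one ring against the other of molecule B reads 0° at the top, against about 80° at the outset and about 80° at the finish. Where C14 of molecule B passes C15, the nearest approach is C19···H15 at 2.25 Å. C14-C19 of molecule B turns as well on the way. The computation gives a 10.9 kcal/mol barrier for molecule B. The end minus the start of molecule B is 0.1 kcal/mol, too little to call one the lower.

Now put the two side by side. The barrier of molecule B is 6.2 kcal/mol higher than that of molecule A. Before pinning that gap on the site alone, look at the rest of each drawing. Molecule A has a trifluoromethyl group on the carbon between N5 and N8, and a methylsulfonyl group across the ring from C2. Molecule B has three methoxy groups on the ring at C19, and a fluorinated benzothiazole across the ring from C12. These molecules differ in more than the groups next to the axis. Both energy profiles come from one trained model. The potential was built to copy ωB97M-V/def2-TZVPD. Last note on coverage for these two molecules. A single way over the top was located per molecule, and more may exist.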